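Bonds to make and break, straight from the drawing: `O=c1o[cH:5][cH:4][cH:6][cH:2]1.N#C/[CH:7]=[CH:1]/Cl>>N#C[C@H:7]1[C@@H:2]2C(=O)O[C@@H:5]([CH:4]=[CH:6]2)[C@@H:1]1Cl`. As drawn, from left to right, this step is a Diels-Alder reaction of a 2-pyrone with an alkene.

Two bonds to make, C2-C7 and C5-C1, and none breaks as drawn. Left of the arrow there are two molecules. One is the pyrone, a six-membered ring of five carbons and one oxygen, with a carbonyl group on the carbon next to that oxygen. Going round from there, the other ring carbons run C5, C4, C6, C2, with C5 on the ring oxygen and C2 on the carbonyl carbon. The other molecule is a two-carbon alkene: C7 bears the cyano group, C1 bears the chlorine, each also carries one hydrogen, and the two groups stand trans across the double bond. Right of the arrow there is one molecule. C2-C7 forms and C5-C1 forms, each new bond joining an end of the pyrone's carbon chain to an alkene carbon. C7-C1 drops to a single bond. Writing the pyrone with alternating bonds, C2-C6 and C4-C5 drop to single bonds and C6-C4 rises to a double bond. On the product side, C2 and C5 are bridgeheads joined by three two-atom bridges: the carbonyl carbon with the ring oxygen, C6 with C4, and C7 with C1.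

Each reaction energy is the difference between the separate, relaxed molecules of the two sides: what the product side has, less what the reactant side has; throughout this class two molecules become one; the level is B3LYP-D3(BJ)/def2-SVP in the gas phase, for geometries and harmonic frequencies too. The correction of this step is +4.4 kcal/mol: its reaction energy is -21.8 kcal/mol in electronic energy and -17.4 kcal/mol with zero-point energy. Every vibration keeps some energy even at absolute zero, its zero-point energy; one molecule made from two has more vibrations than the two had together. Across all classes, over 22,029 computed steps in which two molecules become one (none larger than 28 non-hydrogen atoms), the corrections centre on a median of +4.5 kcal/mol, with four in five between +3.4 kcal/mol and +5.6 kcal/mol; a step of an unknown class can go by this: add 4.5 kcal/mol to its electronic reaction energy, give or take 1.1 kcal/mol. That count is mostly of cycloadditions, though, and a whole class of any kind can lie outside its margin. Among 317 counted steps of this class the median correction is +4.5 kcal/mol; +4.1 kcal/mol to +4.9 kcal/mol holds four in five; this step lies inside that range. On a further step of the class the estimate of the reaction energy with zero-point energy is its electronic reaction energy plus 4.5 kcal/mol, give or take 0.4 kcal/mol (how far that range reaches from its median); the two margins come from how far the corrections scatter; the error of the level itself is in neither. On this step the coarser rule gives -17.3 kcal/mol against -17.4 kcal/mol computed: 0.1 kcal/mol apart, inside the coarser rule's margin of 1.1 kcal/mol. The class's rule on this step: -21.8 kcal/mol plus 4.5 kcal/mol gives -17.3 kcal/mol, 0.1 kcal/mol from the computed -17.4 kcal/mol, inside the class's margin of 0.4 kcal/mol; of the two rules neither lands nearer.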